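Here is the step on the board: `COCCCNc1cc(-n2nc(C)c3c2C[N@H+:6]([C@:2](Oc2ccccc2)(OC(C)(C)C)[O-:3])CC3=O)ccc1C(N)=O.[nH:5]1cccc[c:8]1=[O:11]>>c1(C(N)=O)c(NCCCOC)cc(-n2nc(c3c2C[N:6]([C@@:2]([OH:3])(OC(C)(C)C)Oc2ccccc2)CC3=O)C)cc1.c1c[c:8]([OH:11])[n:5]cc1`.

The forecaster pictured the pyridone as a shuttle working both ends at once. It reasoned that H5 would shift from N5 to O3 in one concerted motion with H6 from N6 to O11.

Let us read the drawing with care. In the substrate, C2 is bonded to N6, to O3 and to two further oxygens, one bearing a phenyl ring and one a tert-butyl group. N6 carries H6 and a formal positive charge, and O3 carries a formal negative charge. The pyridone carries H5 on N5, and O11 is the carbonyl oxygen on C8. Across the arrow, O3-H5 and H6-O11 form, while N6-H6 and N5-H5 break. On the right, the former H5 is bonded to O3 and the former H6 to O11. In kind, the step is a proton relay via 2-pyridone which converts a zwitterionic tetrahedral adduct into the neutral form.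

What would the forecaster make of the energy? The forecaster reasoned that in the gas phase nothing would stabilise the adjacent charges. It argued that the ketone and the three oxygens on C2 should make the ammonium on N6 strongly acidic. It expected O3 to be a very basic oxyanion. The forecaster reasoned that neutralising the charges should release far more energy than the pyridone tautomer change would cost. It concluded that the step should be strongly downhill and that the transition state should be early. The forecaster reasoned that losing zero-point energy in the stretching modes at the saddle point would lower the effective barrier further.

And the geometry? The forecaster expected H5 to run ahead of H6 because the oxyanion should be the strongest driving force. It thought that N5-H5 would be moderately stretched at the saddle point. It thought that H6 would stay nearer N6 with O11 close.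

Now we turn to the calculation. The neural network potential OrbMol v2 gave both energies and geometries. For the energies, the scale is gas-phase free energy (low modes treated after Grimme, at 298 K and 1 atm), from the minimum at the start of the path; at the reactant end the molecules form a single complex.

The step comes with a reaction energy of -1.8 kcal/mol between the minima at either end, where the products stay together as one complex. At this level, and between these minima, the step is less downhill than forecast. For its height we have a barrier that comes to 2.8 kcal/mol. The blind forecast of 3.0 kcal/mol for the barrier turned out 0.2 kcal/mol too high. Only one starting arrangement and conformer of the partners was followed.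

We go to the transition state and take the substrate's two bonds. There we see N6-H6 measuring 1.36 Å at the transition state, beside N6-H6 at 1.05 Å at the path's reactant end. The substrate's oxygen shows O3-H5 measuring 1.44 Å at the saddle point, beside O3-H5 at 1.00 Å at the product end.

The bond orders are Wiberg's, from GFN2-xTB. The saddle point carries a bond order of 0.37 for N6-H6 in the transition state and a bond order of 0.22 for O3-H5. The two neighbouring carbon-oxygen bonds show a bond order of 1.22 for C2-O3 and a bond order of 1.31 for O11-C8. On the pyridone side we read a bond order of 0.50 for H6-O11 and a bond order of 0.67 for N5-H5.

The lengths on the pyridone side come next. For its oxygen we have H6-O11 measuring 1.16 Å at the saddle, beside H6-O11 of length 0.99 Å at the path's end. The blind forecast of 1.40 Å for H6-O11 at the transition state was 0.24 Å too long. For its nitrogen the calculation returns N5-H5 at 1.11 Å in the transition structure, beside N5-H5 measuring 1.04 Å at the start of the path. The blind forecast of 1.30 Å for N5-H5 in the transition state came out 0.19 Å too long. The guess that H5 would run ahead of H6 did not hold, as H6 is further along at the saddle point. Nor did the guess that H6 would stay nearer N6, as it lies nearer O11. The potential aims to copy ωB97M-V in def2-TZVPD. The energy of the saddle point was lowered by three tenths of a kcal/mol, a correction fitted to DFT on steps of this kind.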